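Let us start from one molecule, `O=[C:8]1[O:4][CH2:1][CH:5]=[CH:2][C@H:3]1c1ccccn1`, and draw two ways out of it. It is a lactone with a ring of six atoms, and a pyridyl group hangs on the ring carbon next to the carbonyl. Reading round the ring we pass C8, O4, C1, C5, C2 and C3, with the double bond between C5 and C2 and the pyridyl group on C3.

Both paths make the same cuts: C3-C8 breaks and C1-O4 breaks. Carbon dioxide leaves, carrying C8 and O4, and O4-C8 rises to a double bond. The remaining four carbons form a diene with the pyridyl group at one end: C3-C2 rises to a double bond, C5-C1 rises to a double bond, and C2-C5 drops to a single bond.

The fork lies at the new C3-C2 double bond, which comes out either as the E-alkene or as the Z-alkene. The first path gives `C=C/C=C/c1ccccn1` beside `O=C=O`, and the second gives `C=C/C=C\c1ccccn1`. Written out with labels, the two reactions are `O=[C:8]1[O:4][CH2:1][CH:5]=[CH:2][C@H:3]1c1ccccn1>>O=[C:8]=[O:4].c1ccc(/[CH:3]=[CH:2]/[CH:5]=[CH2:1])nc1` and `O=[C:8]1[O:4][CH2:1][CH:5]=[CH:2][C@H:3]1c1ccccn1>>O=[C:8]=[O:4].c1ccc(/[CH:3]=[CH:2]\[CH:5]=[CH2:1])nc1`.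

Same atoms, same bonds, two geometries of one double bond. What do we want to know? At each transition state, which of the two breaking bonds has come further? Where along its path does each transition state stand? How high is each barrier above the common lactone?

Let us walk the E-alkene path up to its saddle point. We need a yardstick for how far a bond has moved, and here bond orders are Wiberg bond orders in the IAO basis, at B3LYP-D3(BJ)/def2-SVP. Which of the pair, C3-C8 or C1-O4, has come further on this path? At the E-alkene transition state, C1-O4 is further along than C3-C8.

Now we redraw the board for the Z-alkene path, with the same ring, the same two bonds and the same question. At the Z-alkene transition state, C1-O4 is further along than C3-C8.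

Next we place the two saddle points along their paths, between the lactone and the separated products. The transition state is central in both paths.

Now the heights, and for those we fix our terms: unless something else is named, an energy here is an electronic energy at ωB97M-V/def2-TZVP on geometries from B3LYP-D3(BJ)/def2-SVP in the gas phase, and a barrier is counted from the reactant at its lowest located minimum. Setting the two barriers next to each other, we see that from the E-alkene path to the Z-alkene path the barrier in electronic energy above the reactant at its lowest located minimum at ωB97M-V/def2-TZVP//B3LYP-D3(BJ)/def2-SVP in the gas phase goes up by 4.9 kcal/mol, from 42.8 kcal/mol to 47.7 kcal/mol. The E-alkene path is favoured over the Z-alkene path, of the paths computed.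

What sets the two saddle points apart in their bond changes? We hold them side by side, breaking bond against breaking bond. The two paths are about the same in the mean share of their change in bond order that the two breaking bonds have made, the share of its change in bond order that C3-C8 has made, the share of its change in bond order that C1-O4 has made and the synchronicity, all at the transition state.

The products are the next thing to compare: carbon dioxide is common to both, and the dienes are the two we drew. The reaction energy in electronic energy between the separate, relaxed molecules of the two sides at ωB97M-V/def2-TZVP//B3LYP-D3(BJ)/def2-SVP in the gas phase on the Z-alkene path, -0.4 kcal/mol, is higher than that on the E-alkene path, -2.9 kcal/mol.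

We take one last look at the board, with both saddle points again, and note that the barrier in electronic energy above the reactant at its lowest located minimum at B3LYP-D3(BJ)/def2-SVP in the gas phase on the E-alkene path, 36.6 kcal/mol, is lower than that on the Z-alkene path, 40.4 kcal/mol.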